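Let us start with the drawing on the board: `C1C[N+:7]([O-:9])=[CH:1]C1.N#CC[N:5]=[CH2:8]>>N#CC[N:5]1[O:9][N:7]2CCC[C@H:1]2[CH2:8]1`. Look at what sits on the reacting atoms. In the left-hand molecule, N7 carries the formal positive charge and is bonded to O9, which carries the formal negative charge. N7 is also double-bonded to C1, and both of these atoms belong to the ring. C1 bears one hydrogen. In the partner, N5 carries the cyanomethyl group and is double-bonded to C8, a methylene end.

What has to change? C1-C8 forms, and O9-N5 forms. C1-N7 drops to a single bond, and C8-N5 drops to a single bond. The atoms N7, O9, N5, C8 and C1 are then linked in a new ring, fused to the old one.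

As drawn, from left to right, this step is a 1,3-dipolar cycloaddition of a nitrone to an imine. This way round is computed here as a rival to the other one; whether partners of these two kinds take it in an experiment is not said here.

The transition state we are following has the exo shape. So you have two questions. How high is the barrier to this product? And where does the path end? Be careful with the first, because one saddle point can be quoted as several numbers, all of them correct.

Let us fix our convention: barriers are counted from the separated molecules; unless something else is named they are given in electronic energy, in the gas phase, at ωB97M-V/def2-TZVP//B3LYP-D3(BJ)/def2-SVP. The step has a 17.1 kcal/mol barrier in electronic energy above the separated molecules at ωB97M-V/def2-TZVP//B3LYP-D3(BJ)/def2-SVP in the gas phase.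

Now keep the geometries and change the method. What do you get for the same saddle point? The barrier in electronic energy above the separated molecules in the gas phase, always with the saddle point and the minima on both sides as optimised at B3LYP-D3(BJ)/def2-SVP, comes to 10.3 kcal/mol at B3LYP-D3(BJ)/def2-SVP, 16.6 kcal/mol at B3LYP-D3(BJ)/def2-TZVP, 12.9 kcal/mol at M06-2X/6-31G(d), 13.3 kcal/mol at PBE0-D3(BJ)/def2-TZVP and 17.1 kcal/mol at ωB97M-V/def2-TZVP.

Set each of these against the level that produced the geometries. In electronic energy in the gas phase, the change from B3LYP-D3(BJ)/def2-SVP to B3LYP-D3(BJ)/def2-TZVP//B3LYP-D3(BJ)/def2-SVP raises the barrier, counted from the separated molecules, by 6.3 kcal/mol. Take the second comparison: in electronic energy in the gas phase, the change from B3LYP-D3(BJ)/def2-SVP to M06-2X/6-31G(d)//B3LYP-D3(BJ)/def2-SVP raises the barrier, counted from the separated molecules, by 2.6 kcal/mol. And the third: in electronic energy in the gas phase, the change from B3LYP-D3(BJ)/def2-SVP to PBE0-D3(BJ)/def2-TZVP//B3LYP-D3(BJ)/def2-SVP raises the barrier, counted from the separated molecules, by 3.0 kcal/mol.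

Where does the step lead? The path has a reaction energy of 13.5 kcal/mol in electronic energy between the minima at the two ends of the path at B3LYP-D3(BJ)/def2-SVP in the gas phase. It also has a reaction energy of 7.6 kcal/mol in electronic energy between the minima at the two ends of the path at ωB97M-V/def2-TZVP//B3LYP-D3(BJ)/def2-SVP in the gas phase.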